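`CCOc1cccc[c:2]1[O:9]/[CH:5]=[N:4]/C`

A benzene ring carries an ethoxy group and, on the neighbouring ring carbon C2, an oxygen O9 that leads to the imine carbon C5: `CCOc1cccc[c:2]1[O:9]/[CH:5]=[N:4]/C>>CCOc1cccc[c:2]1[N:4](C)[CH:5]=[O:9]`. The step drawn here, read from left to right, is a Chapman rearrangement. In the reactant, O9 is bonded to C2 and to C5, and it links the ring to the open chain. C5 bears one hydrogen and a double bond to N4, while N4 carries a methyl group as its other partner. One ring neighbour of C2 is the carbon that bears the ethoxy group. No atom of either structure has a formal charge, and reactant and product are isomers. In the step, C2 passes from O9 to N4: C2-N4 forms and C2-O9 breaks. C5-N4 drops to a single bond, and O9-C5 rises to a double bond. The product `CCOc1cccc[c:2]1[N:4](C)[CH:5]=[O:9]` is a formamide. Its N4 has three partners: the ring carbon C2, the methyl group and C5. Its C5 bears the hydrogen and the carbonyl oxygen O9. Barriers are heights above the reactant at its lowest located minimum; all barriers rest on electronic energies from B3LYP-D3(BJ)/def2-SVP; nothing was optimised in a solvent model: the gas-phase geometries are kept, and the energy in such a model is computed on them as they are. This step's barrier stands at 46.1 kcal/mol in the gas phase and at 45.5 kcal/mol in a conductor-like polarizable continuum model of acetonitrile: the change of medium shifts the barrier by -0.6 kcal/mol. With 151 steps of this class counted, the same change of medium shifts the barrier by -2.1 kcal/mol in the median, and by -3.5 kcal/mol to -1.1 kcal/mol in eight of ten; this step, itself counted, lies above that span. Turning to a further step of this class, to get the barrier in the conductor-like model of acetonitrile, take 2.1 kcal/mol off the one in the gas phase, plus or minus 1.4 kcal/mol, the farthest that the span runs from its median; the margin is on the shift alone, not on how true the continuum model is; the margin of this class is larger than half of its median shift (1.4 kcal/mol against 2.1 kcal/mol): in eight of ten counted steps the barrier shifts the same way, by -3.5 kcal/mol at one end and -1.1 kcal/mol at the other. Carried out on this step, the rule gives 46.1 kcal/mol less 2.1 kcal/mol, that is 44.0 kcal/mol, and the calculation in the conductor-like model of acetonitrile has 45.5 kcal/mol; the gap, 1.5 kcal/mol, lies outside the margin; had nothing been taken off, only 0.6 kcal/mol would lie between the two: this step is served better without the rule.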